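What sits on the reacting atoms in `CC(C)(C)[N@@H+:9](Cc1cc(Cc2ccnc3cc(Cl)ccc23)ccc1O)[C@@](C)(Oc1ccccc1)[O-:3].[nH:7]1[c:8](cccc1)=[O:6]>>c1(Cc2cc(C[N:9]([C@@](Oc3ccccc3)([OH:3])C)C(C)(C)C)c(cc2)O)c2c(cc(cc2)Cl)ncc1.[c:8]1(cccc[n:7]1)[OH:6]`? In the substrate, N9 bears a formal positive charge and carries H9, a tert-butyl group, a methylene link to an aromatic ring and a tetrahedral carbon. That carbon carries a methyl group, a phenoxy group and O3, which bears a formal negative charge. In the pyridone, H7 sits on the ring atom N7, and the neighbouring C8 carries O6 through a drawn double bond.

What happens here is a proton relay by way of 2-pyridone which converts a zwitterionic tetrahedral adduct into the neutral one.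

Which bonds have to change? Two bonds to hydrogen form, O3-H7 and H9-O6. Two others break, N9-H9 and N7-H7.

What would one expect from these structures? The forecaster reasoned that the alkoxide should be by far the strongest base present. It thought that H7 should shift to O3 first and almost without resistance. It reasoned that the transition state would then be mainly the motion of H9 from N9 to O6. The forecaster judged that the step should be so exergonic that the transition state would be early for H9. It expected the N9-H9 bond to be stretched only moderately. It expected the new H9-O6 bond to be longer than N9-H9. The forecaster argued that stretching an ammonium bond toward a strongly basic anionic oxygen should cost little. It expected zero-point and thermal effects to erode the barrier further.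

What do the breaking bonds look like before any transfer? The reactant side has an N9-H9 length of 1.05 Å at the path's reactant end and N7-H7 at 1.03 Å at the path's reactant end.

And at the saddle point? The optimised structure has 1.44 Å for O3-H7 and 1.10 Å for H9-O6 and 1.47 Å for N9-H9 and 1.12 Å for N7-H7 in the transition state. The guess of 1.18 Å for N9-H9 lay 0.29 Å too short. On the oxygen side of H9, the guess of 1.36 Å for H9-O6 turned out 0.26 Å too long.

How much bonding do these distances carry? Wiberg bond orders come from GFN2-xTB. Around H9 the computation shows a bond order of 0.26 for N9-H9 in the transition state and a bond order of 0.59 for H9-O6. Around H7 there is a bond order of 0.24 for O3-H7 and a bond order of 0.65 for N7-H7. The guess that H7 would shift first did not hold, as H7 is still mainly on N7 while H9 has largely moved to O6. The carbonyl unit of the pyridone shows a bond order of 1.28 for O6-C8.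

What do the new bonds look like in the products? There the structures have O3-H7 measuring 1.01 Å at the path's product end and H9-O6 at 0.99 Å in the path's last minimum.

How large is the barrier? The zero is the path's first minimum, in gas-phase free energy (low modes after Grimme, 298 K, 1 atm), unless noted; at the reactant end the molecules form one complex. The source of the energies and geometries is a neural network potential, OrbMol v2. For this proton relay the computation returns a 4.8 kcal/mol barrier. The blind guess of 3.0 kcal/mol for the barrier lay 1.8 kcal/mol too low. The path started from a single initial conformer.

And the energy of the products? The step as a whole has a 1.8 kcal/mol reaction energy from the first minimum to the last, with the products still together as one complex. At this level and from this zero, the guess that the step would be exergonic did not hold. The potential mimics ωB97M-V in def2-TZVPD. The energy of the saddle point was lowered by three tenths of a kcal/mol, a correction fitted to DFT on similar steps.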